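The question is how high the barrier of the step `CC1=CC(=O)C[C@@]2(C)CC[C@@](C(C)C)([OH:1])C[C@H]12.CC(C)[C:6](=O)[n+:8]1ccc(N2CCCC2)cc1.CC(=O)[O-:3]>>CC1=CC(=O)C[C@@]2(C)CC[C@@](C(C)C)([O:1][C:6](=O)C(C)C)C[C@H]12.CC(=O)[OH:3].c1c[n:8]ccc1N1CCCC1` lies and what its transition state looks like.

The forecaster pictured a tight ion pair with the acetate close to the hydroxyl group and the positively charged ring. The forecaster was given the structures, the bonds that change, the method and what was asked, but no number. It reasoned that the acetate would be a very strong base in the gas phase, and that O1 would gain nucleophilicity as the proton moved. The forecaster argued that neutralized charge should give a strong driving force and should hold the barrier down. Against that, it reasoned that the tertiary alcohol would be flanked by the isopropyl group and the ring, and that the isobutyryl group would add branching next to C6. The forecaster judged that the pyrrolidine group should make the pyridinium a poorer acyl donor and a poorer leaving group than an unsubstituted pyridinium. It expected the stable ion pair to raise the barrier because its attraction would have to be partly reorganized. From these points it reasoned toward a figure for the barrier.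

The forecaster pictured a tetrahedral center forming at C6 in the transition state. It reasoned that C6-N8 would be long and weak in the reactant, and that this bond should stretch as the carbonyl pyramidalized. It expected the pyridine to stay attached to C6 at that point. The forecaster also expected H1 to sit closer to O3 than to O1, because attack on C6 would need alkoxide character and the acetate would lie close.

As drawn, O1 carries H1 in the substrate, and C6 is the carbonyl carbon bonded to N8 of the isobutyryl pyrrolidinopyridinium. In the products O1 is bonded to C6, the former H1 sits on O3, and N8 is the nitrogen of a neutral pyridine ring.

As drawn, the step is an acyl transfer from an acyl pyridinium ion to an alcohol, with a carboxylate taking the proton.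

The source of energies and coordinates is OrbMol v2, which is a neural network potential. The potential was fitted to ωB97M-V/def2-TZVPD. Each electronic energy holds a correction from a small network trained on related steps at the potential's target DFT level.

Values are gas-phase electronic energy, counted from the reactant-side minimum; at the reactant end the molecules lie together as one complex.

The energy balance of the step is an energy of reaction of -2.6 kcal/mol, between the path's two minima, the products staying together as one complex. The calculation shows a barrier of 19.4 kcal/mol, and the blind forecast of 12.0 kcal/mol for the barrier lay 7.4 kcal/mol too low. One conformer and arrangement of the partners was followed, and a lower one is not ruled out.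

Now the geometry of the two bonds that break: the optimised structures have a C6-N8 separation of 1.48 Å at the path's reactant end and O1-H1 measuring 1.00 Å at the path's reactant end. GFN2-xTB yielded the Wiberg bond orders. The new ester link shows an O1-C6 separation of 1.92 Å at the transition state and a bond order of 0.38 for O1-C6. The finished ester has O1-C6 of length 1.35 Å in the path's last minimum. On the alcohol side of the proton stand O1-H1 measuring 1.25 Å at the transition state and a bond order of 0.35 for O1-H1. On the acetate side stand a bond order of 0.47 for H1-O3 and H1-O3 measuring 1.18 Å in the transition state. The forecast of 1.15 Å for H1-O3 proved 0.03 Å too short. At the pyridine ring stand a bond order of 0.80 for C6-N8 and C6-N8 measuring 1.54 Å at the transition state, and the forecast of 1.75 Å for C6-N8 came out 0.21 Å too long. Zero-point energy is left out of the electronic energies, while a hydrogen moves in this step. The path ends with the pyridine off the carbon, and a shallow adduct in between cannot be ruled out at the reference level.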